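The bonds to make and break are read by their atom labels from `C/[CH:6]=[C:1](/C)N.N[CH2:9][CH:3]=O>>C[C@H:6]([C@:1](C)(N)[CH:3]=O)[CH2:9]N`: C9-C6 forms, C3-C1 forms and C9-C3 breaks. In this step two carbon-carbon bonds form, a carbon-carbon bond breaks and a carbon-carbon double bond becomes a single bond; the steps of its class, steps that start from two molecules, taken from a public data set and computed anew, all share this pattern of bonds between the same elements. For the class it counts which bonds change and which of them share an atom, nothing else in the molecules; no member has more than 10 non-hydrogen atoms.

One molecule, `C/[CH:6]=[C:1](/C)N`, is an open-chain enamine with its double bond between C1 and C6. C1 carries a methyl group and an amino group. C6 carries a methyl group and one hydrogen, and the drawing puts the two methyl groups on opposite sides of the double bond. The other molecule, `N[CH2:9][CH:3]=O`, is aminoacetaldehyde. C3 is its aldehyde carbon, with the oxygen and one hydrogen, and C9 is a methylene carbon with an amino group. C9-C3 is the only carbon-carbon bond in this molecule, and C1-C6 drops to a single bond in the same step. At the saddle point the reacting atoms C1, C6, C9 and C3 make a ring of four atoms. In the product, `C[C@@H:6]([CH2:9]N)[C@:1](C)(N)[CH:3]=O`, C1 bears its methyl group, its amino group, C6 and the aldehyde carbon C3, which keeps its oxygen and hydrogen. C6 bears its methyl group, one hydrogen, C1 and C9, and C9 is now an aminomethyl carbon on C6. Both C1 and C6 are drawn as stereocentres.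

The two barriers are taken from the separated molecules; one level serves throughout, B3LYP-D3(BJ)/def2-SVP, for geometries and harmonic frequencies too; free energies are for ideal gases at 1 atm each, 298.15 K; in this class two molecules meet at the saddle point. A free energy of activation holds more than the electronic barrier: the changes in zero-point energy and thermal enthalpy, and the entropy change times minus the temperature. In electronic energy the barrier is 59.9 kcal/mol, in free energy 74.2 kcal/mol: this step's correction comes to +14.3 kcal/mol. Taken alone the entropy term amounts to +14.3 kcal/mol; joining two freely moving molecules into one unit at the saddle point trades translation and rotation for vibration. Over 186 counted steps of the class: a median correction of +13.8 kcal/mol, +12.2 kcal/mol to +15.2 kcal/mol for four in five; this step's correction lies inside that range. Adding 13.8 kcal/mol to the electronic barrier of each of these steps gave the one in free energy to within 1.6 kcal/mol in at least four cases in five: the margin to keep. Here: 73.7 kcal/mol by the sum, 74.2 kcal/mol by the calculation: 0.5 kcal/mol apart, inside the margin.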